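`Fc1ccccc1[C:3]#[N+:8][O-:2].C1CC1[C:5]#[CH:1]>>Fc1ccccc1-[c:3]1[n:8][o:2][cH:1][c:5]1C1CC1`

`Fc1ccccc1[C:3]#[N+:8][O-:2].FC(F)(F)[C:5]#[CH:1]>>Fc1ccccc1-[c:3]1[n:8][o:2][cH:1][c:5]1C(F)(F)F`

The two reactions drawn here belong to one class: read from left to right, each is a 1,3-dipolar cycloaddition of a nitrile oxide to an alkyne.

Common to both reactions is the nitrile oxide, a linear chain of three atoms, C3, N8 and O2. C3 is triple-bonded to N8, which carries a positive formal charge, and N8 is single-bonded to O2, which carries a negative formal charge. C3 also bears a benzene ring, and that ring has a fluorine atom on the carbon adjacent to the point of attachment. The second molecule in each reaction is a terminal alkyne, with C5 triple-bonded to C1 and a hydrogen atom on C1.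

In both the cyclopropyl member and the trifluoromethyl member, two bonds form: C3-C5 and O2-C1. No bond breaks as drawn, since every link between atoms in the reactants remains in the product. C3-N8 and C5-C1, each drawn triple in the reactants, are ring bonds in the product.

The one group that is changed sits on C5, an atom of the new C3-C5 bond. In the cyclopropyl member it is a three-membered carbon ring attached through one of its carbons. In the trifluoromethyl member it is a single carbon bearing three fluorine atoms.

The products are isoxazoles, aromatic five-membered rings running C3, N8, O2, C1, C5. The fluorinated benzene ring stays on C3, the hydrogen atom stays on C1, and the changed group stays on C5.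

The numbers compared are electronic energies at B3LYP-D3(BJ)/def2-SVP; each structure is the one optimised in the gas phase, with the solvent model added by a single-point calculation; both members' barriers are counted from the separated molecules; gaps of 1.0 kcal/mol or less are left uncalled.

The cyclopropyl member's barrier stands at 11.3 kcal/mol and the trifluoromethyl member's at 6.7 kcal/mol in the gas phase: the two lie 4.6 kcal/mol apart, and the trifluoromethyl member has the lower barrier.

In a conductor-like polarizable continuum model of acetonitrile one finds a barrier of 12.7 kcal/mol for the cyclopropyl member and of 8.7 kcal/mol for the trifluoromethyl member: the two lie 4.0 kcal/mol apart, and the trifluoromethyl member has the lower barrier.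

The cyclopropyl member's barrier moves by +1.4 kcal/mol from the gas phase to the conductor-like model of acetonitrile, the trifluoromethyl member's by +2.0 kcal/mol: the gap (the trifluoromethyl member's barrier less the cyclopropyl member's) goes from -4.6 kcal/mol to -4.0 kcal/mol and so moves by 0.6 kcal/mol.

For the 244 pairs counted in this class, which 171 reactions make up, a barrier's move has a median size of 2.0 kcal/mol, a gap's move one of 0.4 kcal/mol, and eight of ten gaps move by no more than 0.9 kcal/mol; of the 130 pairs with a called gap in the gas phase the order is the same in the conductor-like model of acetonitrile for 107, the other way round for none and too close to call for 23; the class's count takes in this pair too.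

As for a further pair of this class, the estimate of the gap in the conductor-like model of acetonitrile is the gap in the gas phase, to within 0.9 kcal/mol in eight cases of ten; a single barrier is another matter: its median move, 2.0 kcal/mol, is at least twice the gap's, 0.4 kcal/mol; the 0.9 kcal/mol comes from the spread of the gaps' moves and says nothing of the error of the continuum model.

For this pair the gap's move is 0.6 kcal/mol: within the 0.9 kcal/mol that covers eight cases of ten; and the order stands: the lower barrier is the trifluoromethyl member's in the gas phase and in the conductor-like model of acetonitrile.

How often such an estimate holds was counted on some computed cases of the class; for further cases it may hold less often.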